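Bonds to make and break, from `O=[S:5]1(=O)[CH2:1][C:6](OC(F)(F)F)=[C:9](C(F)(F)F)[CH2:7]1>>O=[S:5]=O.FC(F)(F)O[C:6](=[CH2:1])[C:9](C(F)(F)F)=[CH2:7]`: C1-S5 and C7-S5 break, and the rest of the change lies in the carbon chain between C1 and C7. The step drawn here, read from left to right, is a cheletropic loss of sulfur dioxide from a 3-sulfolene to a diene.

On the left is one molecule, `O=[S:5]1(=O)[CH2:1][C:6](OC(F)(F)F)=[C:9](C(F)(F)F)[CH2:7]1`, a five-membered ring of one sulfur and four carbons. The sulfur, S5, carries two oxygens and is bonded to the methylene carbons C1 and C7. Between those two methylene carbons lies the ring's double bond, C6-C9. C6 carries a trifluoromethoxy group, joined through its oxygen, and C9 carries a trifluoromethyl group. The two sides of the ring differ as drawn: C1 is bonded to the carbon with the oxygen-linked group, C7 to the carbon with the trifluoromethyl group, and C1-S5 and C7-S5 are two distinct bonds.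

On the right are two molecules: sulfur dioxide, `O=[S:5]=O`, which is S5 with its two oxygens, and the diene `[CH2:1]=[C:6](OC(F)(F)F)[C:9](=[CH2:7])C(F)(F)F`, a chain of four carbons running C1, C6, C9, C7. With both carbon-sulfur bonds gone, C1-C6 rises to a double bond and C9-C7 rises to a double bond, while C6-C9 drops to a single bond. C1 and C7 are the methylene ends of the diene, and the two fluorinated groups stand on its inner carbons, C6 and C9.

The class is one in which one molecule becomes two; each reaction energy is the difference between the separate, relaxed molecules of the two sides: what the product side has, less what the reactant side has; the level is B3LYP-D3(BJ)/def2-SVP in the gas phase, for geometries and harmonic frequencies too; free energies are for ideal gases at 298.15 K, each species at 1 atm. In electronic energy the reaction energy is 3.1 kcal/mol, in free energy -12.5 kcal/mol: this step's correction comes to -15.6 kcal/mol. The entropy term alone comes to -13.2 kcal/mol: two molecules move and turn freely where one did, and what was vibration is now free motion; beside the entropy term stands -2.4 kcal/mol of zero-point energy and thermal enthalpy. Over 8,144 computed steps of every class in which one molecule becomes two (up to 24 non-hydrogen atoms), the correction has a median of -15.1 kcal/mol, and four in five lie between -17.1 kcal/mol and -13.3 kcal/mol; without a class to go by, the estimate is the electronic reaction energy less 15.1 kcal/mol, give or take 2.0 kcal/mol. That margin comes from the steps counted, most of which lose a small molecule, and does not hold for every class: many steps that split a molecule take off about 18 kcal/mol. In this class by itself 493 steps are counted: a median correction of -16.5 kcal/mol, with four in five from -17.4 kcal/mol to -15.9 kcal/mol; this step lies over that range. The reaction energy in free energy of a further step of this class is estimated by its electronic reaction energy less 16.5 kcal/mol, the margin being 0.9 kcal/mol, as far as that range reaches from the median; the margins told here describe the correction's spread, not the reaction energy's accuracy. This step by the coarser rule: -12.0 kcal/mol, against -12.5 kcal/mol from the calculation, a gap of 0.5 kcal/mol, inside that rule's margin of 2.0 kcal/mol. The class's rule, worked likewise: 3.1 kcal/mol less 16.5 kcal/mol gives -13.4 kcal/mol, 0.9 kcal/mol from the computed -12.5 kcal/mol, inside the class's margin of 0.9 kcal/mol; here the coarser rule comes nearer; since the class's margin is the longer side of the class's range, a step beyond the end nearer the median can still lie inside that margin. On the same geometries the more reliable ωB97M-V/def2-TZVP gives this step an electronic reaction energy of +12.8 kcal/mol.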